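What do the structures alone show? The six-membered ring `c1[cH:1][n:2][n:7][cH:8]n1` holds three nitrogen atoms, and two of them, N2 and N7, are bonded to each other. C1 is bonded to N2 and carries one hydrogen; its other ring neighbour is a carbon that also carries one hydrogen. C8 is bonded to N7 and carries one hydrogen; its other ring neighbour is the third nitrogen. The partner `[CH:4]#[C:3]C(C)(C)c1ncco1` is an alkyne with two different ends. C4 is the terminal carbon and carries one hydrogen. C3 carries a carbon that bears two methyl groups and an oxazole ring, attached through the ring carbon between oxygen and nitrogen.

The step as drawn is `c1n[cH:8][n:7][n:2][cH:1]1.CC(C)(c1ncco1)[C:3]#[CH:4]>>CC(C)(c1ncco1)[c:3]1[cH:8]nc[cH:1][cH:4]1.[N:2]#[N:7]`. C1-C4 forms. C8-C3 forms. C1-N2 breaks. N7-C8 breaks. N2 and N7 leave as `N#N`, and the remaining atoms make up the new six-membered ring, with one nitrogen, of `CC(C)(c1cccnc1)c1ncco1`.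

The step drawn here, read from left to right, is a Diels-Alder reaction of a triazine or pyridazine with an alkyne in which dinitrogen leaves in the same kinetic step. From the saddle point the path followed at this level leads down to the aromatic ring and dinitrogen; at the bicyclic adduct's geometry, far below the saddle point, it crosses a nearly flat shelf, falling only a little, without stopping at a minimum: on this path cycloaddition and loss of dinitrogen are one step.

What has to be known now? How high is the saddle point, and what is its height counted from? Does the number stay put when the structures stay put and the method of computing the energy is changed? A height means nothing until its terms are named. For what comes, the level is ωB97M-V/def2-TZVP//B3LYP-D3(BJ)/def2-SVP in the gas phase, the energies are given in electronic energy and a barrier is counted from the separated molecules, unless something else is named.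

With those terms named, the calculation arrives at a barrier of 21.6 kcal/mol at ωB97M-V/def2-TZVP//B3LYP-D3(BJ)/def2-SVP in the gas phase, in electronic energy, above the separated molecules.

One number from one method proves little to a sceptic, so what do other methods give on the same structures? Keeping the structures of the saddle point and of the minima on both sides as B3LYP-D3(BJ)/def2-SVP gave them, the barrier in electronic energy above the separated molecules in the gas phase is 17.6 kcal/mol at B3LYP-D3(BJ)/def2-SVP, 14.6 kcal/mol at PBE0-D3(BJ)/def2-SVP, 21.0 kcal/mol at ωB97X-D/def2-SVP, 24.3 kcal/mol at ωB97X-D/def2-TZVP and 21.6 kcal/mol at ωB97M-V/def2-TZVP.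

Each of these needs a reference, and the method that produced the geometry offers one. Which way does each alternative move the barrier, and by how much? Take the first case: set against B3LYP-D3(BJ)/def2-SVP, PBE0-D3(BJ)/def2-SVP//B3LYP-D3(BJ)/def2-SVP lowers the barrier, counted from the separated molecules, by 3.0 kcal/mol; both barriers are in electronic energy in the gas phase. Now the second: set against B3LYP-D3(BJ)/def2-SVP, ωB97X-D/def2-SVP//B3LYP-D3(BJ)/def2-SVP raises the barrier, counted from the separated molecules, by 3.4 kcal/mol; both barriers are in electronic energy in the gas phase. The third case runs this way: set against B3LYP-D3(BJ)/def2-SVP, ωB97X-D/def2-TZVP//B3LYP-D3(BJ)/def2-SVP raises the barrier, counted from the separated molecules, by 6.7 kcal/mol; both barriers are in electronic energy in the gas phase.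

One question remains open: where does the step lead, once the ring and the dinitrogen stand apart from the saddle point?

The step ends with a reaction energy of -97.9 kcal/mol at ωB97M-V/def2-TZVP//B3LYP-D3(BJ)/def2-SVP in the gas phase, in electronic energy, between the minima at the two ends of the path. The geometry's own method has a reaction energy of -95.3 kcal/mol at B3LYP-D3(BJ)/def2-SVP in the gas phase, in electronic energy, between the minima at the two ends of the path.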